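`C[C:4](=[O:9])[C:6](c1ccncc1)=[C:5]=[O:8].[CH:3]#[CH:7]>>C[c:4]1[o:9][cH:3][cH:7][c:5](=[O:8])[c:6]1-c1ccncc1`

`C[C:4](=[O:9])[C:6](C(F)(F)F)=[C:5]=[O:8].[CH:3]#[CH:7]>>C[c:4]1[o:9][cH:3][cH:7][c:5](=[O:8])[c:6]1C(F)(F)F`

Each of the two reactions drawn here, read from left to right, is a [4+2] cycloaddition of an alpha-oxoketene with an alkyne to a 4H-pyran-4-one.

Same in both: the partner is acetylene, with C3 and C7 as its two carbons, and the other molecule is a ketene, C5 double-bonded to O8 and to C6, with an acetyl group on C6: carbonyl carbon C4, its oxygen O9, a methyl on C4. Read along the chain, O9, C4, C6 and C5 make the four-atom unit, and C3 and C7 the two-atom unit. Two bonds form, O9-C3 and C5-C7, and no bond breaks as drawn. Inside the chain the drawing rearranges: O9-C4 drops to a single bond, C4-C6 rises to a double bond, C6-C5 drops to a single bond. C3-C7 goes from triple to double. C5 keeps O8 as a ketone carbonyl. The one change is the group on C6: a pyridine ring joined through the carbon opposite its nitrogen in the 4-pyridyl member, three fluorines on one carbon in the trifluoromethyl member. C6 forms neither new bond; it is bonded directly to C5, which gains one, and to C4. Each product is a six-membered ring with a single ring oxygen. Going round: O9, C3, C7, C5, C6, C4. The methyl stays on C4, the changed group on C6, next to the carbonyl at C5.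

The kind of energy and the level stay the same throughout: electronic energy, at B3LYP-D3(BJ)/def2-SVP; two barriers that lie 1.0 kcal/mol or less apart count as too close to call; no structure is optimised anew in the solvent model: the geometries are the gas-phase ones; for either member a barrier is the height above the separated molecules.

The barriers in the gas phase are 17.0 kcal/mol for the 4-pyridyl member and 15.1 kcal/mol for the trifluoromethyl member; the trifluoromethyl member's is the lower by 1.9 kcal/mol.

The 4-pyridyl member comes to a barrier of 18.6 kcal/mol in a conductor-like polarizable continuum model of toluene, the trifluoromethyl member to one of 16.3 kcal/mol; the trifluoromethyl member's is the lower by 2.3 kcal/mol.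

From the gas phase to the conductor-like model of toluene the 4-pyridyl member's barrier moves by +1.6 kcal/mol and the trifluoromethyl member's by +1.2 kcal/mol; the gap, the trifluoromethyl member's barrier less the 4-pyridyl member's, goes from -1.9 kcal/mol to -2.3 kcal/mol: a move of 0.4 kcal/mol.

With 301 pairs of 218 reactions of this class counted, the same change of medium moves a barrier by 1.4 kcal/mol in the median and a pair's gap by 0.2 kcal/mol, sizes without sign; eight of ten gaps move by 0.4 kcal/mol or less; counted over the 196 pairs whose gap is called in the gas phase: the same order in the conductor-like model of toluene in 181, the other order in none, too close to call in 15; this pair is one of those counted.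

As for a further pair of this class, what the gap is in the gas phase serves as the estimate in the conductor-like model of toluene, and eight of ten stay within 0.4 kcal/mol of that; a barrier by itself moves by 1.4 kcal/mol in the median, at least twice as far as a gap (0.2 kcal/mol); the 0.4 kcal/mol comes from the spread of the gaps' moves and says nothing of the error of the continuum model.

With 0.4 kcal/mol, the move of this pair's gap lies within the allowance of 0.4 kcal/mol; the order of the two holds, with the trifluoromethyl member the lower in the gas phase as in the conductor-like model of toluene.

How often such an estimate holds was counted on some computed cases of the class; for further cases it may hold less often.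

Outside that comparison, on the same geometries, the more reliable ωB97M-V/def2-TZVP gives gas-phase barriers of 23.1 kcal/mol for the 4-pyridyl member and 22.4 kcal/mol for the trifluoromethyl member. By those values the two barriers are too close to rank.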